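Here is the step as drawn: `[H]/N=N\[C:3](=O)[NH:5][CH3:9]>>[NH:5]=[CH2:9].[H]/N=N\[CH:3]=O`. Which groups sit on the reacting atoms? C3 is a carbonyl carbon, and besides its oxygen it carries N5 and a two-nitrogen unit, with a double bond between the two nitrogens and a hydrogen at its end. N5 is a nitrogen with one hydrogen of its own and the methyl carbon C9 as its other neighbour. H9 is one of the three hydrogens of that methyl group. What changes in this step is this: a carbon-hydrogen bond forms, a carbon-hydrogen bond breaks, a carbon-nitrogen bond breaks and a carbon-nitrogen single bond becomes a double bond; the class of this step holds steps that start from one molecule, taken from two public data sets and computed anew, that share one pattern of such changes with it. The class takes in which changing bonds share an atom and leaves out all else in a structure; in size the members go up to 10 non-hydrogen atoms.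

How many molecules come out of this one? Two: N5-C3 is the one link between the carbonyl end and the methyl end of the chain, so when N5-C3 breaks, the molecule comes apart. Where does H9 go? C9-H9 breaks and C3-H9 forms, and you can follow that hydrogen from the methyl carbon to the carbonyl carbon. And C9-N5? It rises to a double bond. At the saddle point, C3, N5, C9 and H9 form a ring of four atoms. What is new in the products? One is an imine, in which C9 bears two hydrogens and N5 bears one. In the other, C3 bears the former H9 where N5 stood, which makes it a formyl carbon on the two-nitrogen unit.

Measured from the minimum at the reactant end of the path, the two barriers share one level, B3LYP-D3(BJ)/def2-SVP, which also gave geometries and harmonic frequencies; the gas counts as ideal, 1 atm, 298.15 K; in this class one molecule passes through the saddle point. To reach a free energy of activation the electronic barrier is corrected for zero-point energy, for thermal enthalpy and, through minus the temperature times its change, for entropy. This step's barrier: 96.3 kcal/mol in electronic energy, 92.4 kcal/mol in free energy; the correction is -3.9 kcal/mol. 83 steps counted for the class: a median correction of -3.5 kcal/mol, four in five between -5.1 kcal/mol and -2.4 kcal/mol; this step's correction lies inside that range. A margin of 1.6 kcal/mol around the electronic barrier less 3.5 kcal/mol took in at least four in five of these steps: keep it for a further step. For this step the median correction gives 92.8 kcal/mol, the computed barrier 92.4 kcal/mol: a gap of 0.4 kcal/mol, inside the margin.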